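In `CC[c:7]1[n:6][n:9][cH:8][n:2][n:11]1` the six-membered ring carries an ethyl group on C7 and a hydrogen on C8, and each of these two carbons has two ring nitrogens as neighbours: N6 and N11 beside C7, N9 and N2 beside C8. In `C[C:10](C)=[CH:4]CC#N` the double bond joins C10, which bears two methyl groups, to C4, which bears a hydrogen and a cyanomethyl arm ending in the cyano group.

The step as drawn is `CC[c:7]1[n:6][n:9][cH:8][n:2][n:11]1.C[C:10](C)=[CH:4]CC#N>>CC[C@@:7]12[N:6]=[N:9][C@@H:8]([N:2]=[N:11]1)[C:10](C)(C)[C@@H:4]2CC#N`. As drawn, from left to right, this step is a Diels-Alder reaction of an azine with an alkene or allene. Two bonds form, C7-C4 and C8-C10. C4-C10 drops to a single bond, and N6-N9 and N11-N2 each rise to a double bond.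

What should happen when these two molecules meet? From the structures the forecaster reasoned that both new bonds would close in one pericyclic event, with a single transition state and no intermediate. It reasoned that C10 would have the smaller donor coefficient and that its two methyl groups would resist the new bond there. C7-C4 should therefore run ahead of C8-C10 within that same stage. The forecaster judged that an alkyl-substituted ring with an unactivated trisubstituted alkene would not be especially fast. It concluded that the transition state should be central, with bond formation roughly midway.

How many stages does the path have? The blind forecast that the path would run in one stage holds: the path has a single stage.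

For what comes now, energies are given in electronic energy at B3LYP-D3(BJ)/def2-SVP in the gas phase and a barrier is counted from the complex of the two partners, unless something else is named. By bond order is meant the Wiberg bond order in the IAO basis.

Where does the transition state lie? 56% of the stretch of the path in which the bonds change lies before the transition state. The bonds to look at are C7-C4 and C8-C10: the point at 56% of the stretch of the path in which the bonds change has an electronic energy at B3LYP-D3(BJ)/def2-SVP in the gas phase of 19.0 kcal/mol above the complex of the two partners, with 2.14 Å for C7-C4 (bond order 0.40), 2.14 Å for C8-C10 (0.37).

How far have these two bonds come there? The blind forecast that the transition state would be central holds: the two forming bonds have made 42% of their change in bond order at the transition state, on average: by that measure (under 40% early, over 60% late) it is central; where it lies on the way, in per cent of the stretch, is another measure.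

Do the two bonds change one after the other? The blind forecast that C7-C4 would change before C8-C10 along the path does not hold: along the path C7-C4 and C8-C10 change together. At the transition state, C7-C4 and C8-C10 are about equally far along. Taken singly, C7-C4 is half changed at 61% of the stretch of the path in which the bonds change, and C8-C10 is half changed at 63% of that stretch.

How high is the climb? The calculation gives a barrier that comes to 21.1 kcal/mol in electronic energy above the complex of the two partners at ωB97M-V/def2-TZVP//B3LYP-D3(BJ)/def2-SVP in the gas phase. The path itself has a barrier that comes to 19.0 kcal/mol in electronic energy above the complex of the two partners at B3LYP-D3(BJ)/def2-SVP in the gas phase. The blind forecast of 24.0 kcal/mol for the barrier in electronic energy above the complex of the two partners at B3LYP-D3(BJ)/def2-SVP in the gas phase lies 5.0 kcal/mol over the calculated value.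

Next come C7-C4 and C8-C10 again: the point at 99% of the stretch of the path in which the bonds change has an electronic energy at B3LYP-D3(BJ)/def2-SVP in the gas phase of 4.0 kcal/mol below the complex of the two partners, with 1.69 Å for C7-C4 (bond order 0.87), 1.66 Å for C8-C10 (0.86). The path goes on beyond the point at 99% of that stretch: the energy there is still 6.6 kcal/mol above the minimum at the product end of the path. The step has a reaction energy that comes to -10.6 kcal/mol in electronic energy between the minima at the two ends of the path at B3LYP-D3(BJ)/def2-SVP in the gas phase. B3LYP-D3(BJ)/def2-SVP puts this step's reaction energy too high: on the same geometries ωB97M-V/def2-TZVP gives -16.6 kcal/mol.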